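In `CC[N:3]=[N+:5]=[N-:9].C1COC([C:2]#[N:6])O1>>CC[n:3]1[n:5][n:9][n:6][c:2]1C1OCCO1` two bonds have to form, N3-C2 and N9-N6, and they close the ring of the product. Ethyl azide, `CC[N:3]=[N+:5]=[N-:9]`, brings three nitrogens in a row: N3 carries the ethyl group, N5 stands in the middle and N9 is the end atom. The other molecule, `[N:6]#[C:2]C1OCCO1`, brings the cyano group, with C2 at its carbon and N6 at its nitrogen. The ring that closes holds N3, N5, N9, N6 and C2.

Now the one change. In the second reaction the cyano group hangs on an oxazol-2-yl group, `[N:6]#[C:2]c1ncco1`, where the first has a 1,3-dioxolan-2-yl group, and ethyl azide stays as it is. The varied group sits on C2 itself, an atom that gains a bond, and N6 is the neighbour of C2.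

What has to be known? Does swapping the group alter the barrier at all? Does it alter N3-C2, the bond at that atom, or N9-N6? Does it reach the charges on the reacting atoms, or the energy at which the step ends?

Any answer needs a convention: energies are given in electronic energy at ωB97M-V/def2-TZVP//B3LYP-D3(BJ)/def2-SVP in the gas phase and a barrier is counted from the separated molecules, unless something else is named. The calculation finds that the barrier in electronic energy above the separated molecules at ωB97M-V/def2-TZVP//B3LYP-D3(BJ)/def2-SVP in the gas phase of the 1,3-dioxolan-2-yl member lies 1.1 kcal/mol above that of the oxazol-2-yl member. What are the two ends of that gap? One end is a barrier of 20.7 kcal/mol in electronic energy above the separated molecules at ωB97M-V/def2-TZVP//B3LYP-D3(BJ)/def2-SVP in the gas phase for the 1,3-dioxolan-2-yl member. The other is a barrier of 19.7 kcal/mol in electronic energy above the separated molecules at ωB97M-V/def2-TZVP//B3LYP-D3(BJ)/def2-SVP in the gas phase for the oxazol-2-yl member.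

Next come the two transition states, and the terms need fixing: by bond order is meant the Wiberg bond order in the IAO basis, by charge the IAO charge, at B3LYP-D3(BJ)/def2-SVP. The group stands on C2. The bond to ask about next is N3-C2, and then N9-N6. How long is each in the two members, and what charge do N3, N9 and C2 carry? In the optimised structures, the two members are about the same in the N3-C2 distance, the N9-N6 distance, the charge on N3, the charge on N9 and the charge on C2, all at the transition state.

Now N6, the nitrogen of the cyano group. What charge does it carry in each member? Here the calculation shows that the charge on N6 at the transition state of the oxazol-2-yl member, -0.26 e, is more positive than that at the transition state of the 1,3-dioxolan-2-yl member, -0.29 e. How far along the path do the two saddle points stand? By the computed structures, the transition state is early in both members. Where does each step end, once the ring is closed? By the calculation, the reaction energy in electronic energy between the separate, relaxed molecules of the two sides at ωB97M-V/def2-TZVP//B3LYP-D3(BJ)/def2-SVP in the gas phase for the 1,3-dioxolan-2-yl member, -37.6 kcal/mol, is higher than that for the oxazol-2-yl member, -41.2 kcal/mol.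

One check is left: what do the two barriers come to at the level of the geometries? In the computed energies, the barrier in electronic energy above the separated molecules at B3LYP-D3(BJ)/def2-SVP in the gas phase for the oxazol-2-yl member, 14.4 kcal/mol, and that for the 1,3-dioxolan-2-yl member, 14.8 kcal/mol, are about the same.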